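The forecaster had before it only the drawn structures, the bonds that change, the level and the medium; no energy, no length and no bond order of the calculation was available to it. The step is `[H]/N=[CH:1]\[O:6][CH:2](CC)[NH:7]O>>CC[CH:2]=[O:6].[H]/N=[CH:1]\[NH:7]O`. In the reactant `[H]/N=[CH:1]\[O:6][CH:2](CC)[NH:7]O`, O6 joins the imine carbon C1 to the saturated carbon C2, and C2 also bears the hydroxylamino nitrogen N7 and an ethyl group. The products are `CC[CH:2]=[O:6]` and `[H]/N=[CH:1]\[NH:7]O`. Between the two sides N7-C1 forms, O6-C1 breaks and C2-N7 breaks, while C2-O6 rises to a double bond. The four reacting atoms C1, O6, C2 and N7 make up a ring of four atoms at the transition state.

The forecaster reasoned that C1 would behave as an electrophilic carbon on account of its double bond to nitrogen. It reasoned that the lone pair of N7 could add there while the imine nitrogen would take up electron density for a time. The forecaster judged N7 to be a good nucleophile because of the oxygen lone pairs next to it. Release of the aldehyde and a conjugated amidine were expected to help the step. Against this the forecaster held that the small ring would cost energy, and that O6 would give up its conjugation with the imine. The forecaster concluded that these influences would offset one another in the barrier. It reasoned that bond making and bond breaking at C1 would be balanced, and that C2 would take on carbonyl character only gradually. The forecaster therefore expected a central transition state. The forming N7-C1 bond was expected to be still long, and the breaking O6-C1 bond was expected to be moderately stretched.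

The geometry comes next: the calculation gives N7-C1 at 1.75 Å and O6-C1 at 1.90 Å and C2-N7 at 1.53 Å at the transition state. For what follows, charges are IAO charges and bond orders are Wiberg bond orders in the IAO basis, at B3LYP-D3(BJ)/def2-SVP on the data set's geometries. At the saddle point the calculation gives N7-C1 with a bond order of 0.58 at the transition state and O6-C1 with a bond order of 0.41. The other two ring bonds appear as C2-N7 with a bond order of 0.85 and C2-O6 with a bond order of 1.10. On how far each has come: N7-C1 stands at 50% of its change in bond order, and O6-C1 stands at 61% of its change in bond order. For the third bond, C2-N7 stands at 15% of its change in bond order. Across the set, the three forming and breaking bonds have made 42% of their change in bond order on average. The calculation also gives a synchronicity of 0.68 at the transition state.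

The remaining question is how high the saddle point stands. On the convention: unless something else is named, an energy here is an electronic energy at B3LYP-D3/TZVP in the gas phase, and a barrier is counted from the reactant as the data set optimised it on its own. The energies are the RGD1 data set's own, at B3LYP-D3/TZVP; the set assigned the saddle point to this reaction with a trained classifier and reports no path followed from it at a DFT level; bond orders and charges are ours, at B3LYP-D3(BJ)/def2-SVP on the data set's geometries. The calculation gives a barrier of 55.0 kcal/mol in electronic energy at B3LYP-D3/TZVP in the gas phase (above the reactant as the data set optimised it on its own). For the two sides it gives a reaction energy of 12.7 kcal/mol in electronic energy at B3LYP-D3/TZVP in the gas phase (between the molecules of the two sides, each as the data set optimised it on its own). The back reaction has a reverse barrier of 42.3 kcal/mol in electronic energy at B3LYP-D3/TZVP in the gas phase (above the separate products, each as the data set optimised it on its own).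

The verdicts can now be taken item by item. On the height: the blind forecast of 29.0 kcal/mol for the barrier in electronic energy at B3LYP-D3/TZVP in the gas phase (above the reactant as the data set optimised it on its own) came out 26.0 kcal/mol too low. On the position of the saddle point: the blind forecast that the transition state would be central holds: the saddle point is central. On the forming bond: the blind forecast of 1.95 Å for N7-C1 at the transition state came out 0.20 Å too long. On the breaking bond at C1: the forecast of 1.78 Å for O6-C1 came out 0.12 Å too short, which counts as a hit.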